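`CCOC(=O)/[CH:1]=[CH:3]/[CH2:5][B:8]1OCCO1`

B8-C1 forms and B8-C5 breaks in the reaction as drawn: `CCOC(=O)/[CH:1]=[CH:3]/[CH2:5][B:8]1OCCO1>>CCOC(=O)[C@@H:1]([CH:3]=[CH2:5])[B:8]1OCCO1`. As drawn, from left to right, this step is a 1,3-borotropic shift of an allylboron compound. What is the reactant? Its backbone is a chain of three carbons, C1, C3 and C5, with a double bond drawn between C1 and C3 and a trans arrangement across it. C1 carries one hydrogen and the ethyl ester group, joined through the carbonyl carbon. C3 carries one hydrogen. C5 is a methylene carbon, bonded to C3 and to the boron atom B8. What else does B8 bear? It bears two oxygens, and these belong to a ring. That ring has five members: boron, two oxygens and two methylene carbons. It stands unchanged on both sides of the arrow, and so does the ethyl ester group. Now follow the boron. B8-C5 breaks and B8-C1 forms in the same step, so boron passes from one end of the three-carbon chain to the other. And the double bond? C3-C1 drops to a single bond, and C5-C3 rises to a double bond. What is new in the product? C1 now bears hydrogen, the ester group, boron and C3, and it is a stereocentre, drawn with one configuration. C3 and C5 make up a terminal vinyl group, with two hydrogens on C5. In the transition state for this step, the ester's carbonyl group is s-cis to the reacting C3-C1 double bond. Electronic energies in the gas phase, barriers from the reactant at its lowest located minimum; both levels on geometries from B3LYP-D3(BJ)/def2-SVP. At B3LYP-D3(BJ)/def2-SVP this step's barrier is 40.4 kcal/mol, at ωB97M-V/def2-TZVP 39.3 kcal/mol: a move by -1.1 kcal/mol. The class's own record, 87 steps computed alike: a median move of -1.5 kcal/mol, eight of ten from -2.9 kcal/mol to -0.6 kcal/mol: this step lies inside that span. For a next step of this class computed alike: add the class's median to the barrier at B3LYP-D3(BJ)/def2-SVP and allow for 1.4 kcal/mol: in eight of ten or more of these steps the sum lay that near the barrier at ωB97M-V/def2-TZVP. For this step the sum is 38.9 kcal/mol and the barrier at ωB97M-V/def2-TZVP 39.3 kcal/mol: 0.4 kcal/mol apart, within the allowance; taken as it is, the barrier at B3LYP-D3(BJ)/def2-SVP misses that at ωB97M-V/def2-TZVP by 1.1 kcal/mol; this step is one of the 87 steps counted.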